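The case joins two partners, `FC(F)(F)[C:6]#[N+:5][O-:1]` and `C[C:3]1=[CH:7]CCCC1=O`, to give the bicyclic product `C[C@:3]12C(=O)CCC[C@H:7]1[O:1][N:5]=[C:6]2C(F)(F)F`. The drawn structures already say a good deal about the surroundings of the reacting atoms. In the first partner three atoms lie in a row. C6 carries the trifluoromethyl group and is drawn with a triple bond to N5. N5 bears a formal positive charge, and the terminal O1 bears a formal negative charge. In the second partner the reacting atoms are the two carbons of the ring double bond. C3 carries a methyl group and is directly attached to the carbonyl carbon of the six-membered ring. C7 carries a hydrogen and is attached to a ring methylene group.

Two bonds form: C6-C3 is a new bond, and O1-C7 is a new bond. In the drawn product C6-N5 drops to a double bond and C3-C7 drops to a single bond. The reacting atoms form a ring of five atoms at the transition state. In the product C3 is a quaternary carbon shared by both rings, bonded to the methyl group, the carbonyl carbon, C7 and C6.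

Three questions remain open once the drawings are exhausted. How high is the barrier? Where on the path does the transition state lie? Do the bond changes come in one stage or in several?

Two conventions are needed for the account. For the energies, what follows is electronic energy at B3LYP-D3(BJ)/def2-SVP in the gas phase wherever nothing else is named, with each barrier counted from the complex of the two partners. For the bonding, by bond order is meant the Wiberg bond order in the IAO basis, by charge the IAO charge.

The path is followed from the reactant end, and the quantities to watch are the two distances across the gap between the partners, from C6 to C3 and from O1 to C7. On the way up, 24% into the stretch of the path in which the bonds change, the electronic energy at B3LYP-D3(BJ)/def2-SVP in the gas phase stands at 13.5 kcal/mol above the complex of the two partners; C6-C3 is 2.32 Å long (bond order 0.20), O1-C7 is 2.39 Å long (0.16). The next matter is the position of the top of the profile, and the calculation finds that the transition state comes at 31% of the stretch of the path in which the bonds change. In terms of bonding progress, judged by how far the bond changes have come, the transition state is early. The climb itself comes out as a barrier in electronic energy above the complex of the two partners at B3LYP-D3(BJ)/def2-SVP in the gas phase that comes to 13.9 kcal/mol. On the same geometries, a single-point evaluation yields a barrier in electronic energy above the complex of the two partners at ωB97M-V/def2-TZVP//B3LYP-D3(BJ)/def2-SVP in the gas phase that comes to 16.3 kcal/mol.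

Beyond the top, the point of interest is how each new bond proceeds toward its final value. For the carbon-carbon bond, C6-C3 reaches half of its change at 47% of the stretch of the path in which the bonds change. For the carbon-oxygen bond, O1-C7 reaches half of its change at 54% of that stretch. On the question of stages, along the path the bonds change in one stage.

What is left to inspect is the product end of the stretch, where the five-membered ring stands closed beside the six-membered one: 99% into the stretch of the path in which the bonds change, the electronic energy at B3LYP-D3(BJ)/def2-SVP in the gas phase stands at 29.0 kcal/mol below the complex of the two partners; C6-C3 is 1.59 Å long (bond order 0.92), O1-C7 is 1.60 Å long (0.83).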